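`[Rh+2:3]<-1<-2<-3<-4(<-[n:1]5c(-c6cccc[cH:6]6)cc(nc5C5CC5)[C@H]5OC6(CCCCC6)OC5)(<-[cH]5[cH]1[cH]2[cH]4[cH-]53)[O:4]C(C(C)(C)C)=[O:5]`

Next to the metal sit the pyrimidine nitrogen N1 and the aryl ring on the neighbouring carbon, whose ortho carbon C6 carries H6. A cyclopropyl group lies on the other carbon beside N1, and further out the pyrimidine bears a ketal joined to a cyclohexane ring. Here is the step: `[Rh+2:3]<-1<-2<-3<-4(<-[n:1]5c(-c6cccc[cH:6]6)cc(nc5C5CC5)[C@H]5OC6(CCCCC6)OC5)(<-[cH]5[cH]1[cH]2[cH]4[cH-]53)[O:4]C(C(C)(C)C)=[O:5]>>[Rh+2:3]<-1<-2<-3<-45(<-[n:1]6c(C7CC7)nc([C@@H]7COC8(O7)CCCCC8)cc6-c6[c:6]5cccc6)(<-[cH]5[cH-]1[cH]4[cH]2[cH]35)<-[O:4]=C([OH:5])C(C)(C)C` The step is a carbon-hydrogen cleavage at rhodium in which a bound carboxylate takes the hydrogen. By the drawing, Rh3-C6 and H6-O5 form, and C6-H6 breaks. The neural network potential OrbMol v2 supplied energies and structures. At the start Rh3 bears cyclopentadienyl and pivalate, with O4 as the oxygen on the metal and O5 as the free one. It is not drawn, but at the start C6 is in contact with Rh3. The start is the form with one arm of the carboxylate free, and the cost of reaching it from the chelate is not counted. The whole is a cation with one charge, treated without a counterion. At the finish, Rh3 and N1 share a metallacycle through the two carbons that join the rings, and the acid stays on Rh3 through O4.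

The forecaster had the drawing, the type of step and a note on the start, and no number. It reasoned that the start already stood far along the path, with the costly opening of the chelate and the turn of the aryl ring toward the metal largely paid before the reference minimum. What remained, it thought, was a proton shuttle in which the free oxygen O5 reached for H6 while Rh3 tightened onto C6. It judged the pivalate a fairly strong base, thanks to its electron-releasing tert-butyl group, and the cationic rhodium a strong acidifier of the arene hydrogen, and it took the plain cyclopentadienyl ring as leaving the metal electrophilic, which pointed to a low barrier. It set the cyclopropyl and ketal groups aside as remote, allowing only that the cyclopropyl beside N1 might crowd the metal a little. It weighed the new metal-aryl and oxygen-hydrogen bonds against the lost carbon-hydrogen and metal-carboxylate bonds and called the step mildly downhill. It placed the saddle point late in metal-carbon bonding, with C6-H6 clearly stretched.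

Now the calculation. OrbMol v2 was fitted to ωB97M-V/def2-TZVPD; a small network trained at that level on similar steps corrected its electronic energies. Zero-point energy is not part of the electronic energies, and a hydrogen moves in this step. Barriers count from the starting form, in gas-phase electronic energy. The step costs a barrier that comes to 3.9 kcal/mol. The barrier rests on a single initial conformer. The guess for the barrier, 6.5 kcal/mol, turned out 2.6 kcal/mol too high. The step ends 17.2 kcal/mol below its start, which leaves a return barrier of 21.1 kcal/mol. The guess for end minus start, -5.0 kcal/mol, lay 12.2 kcal/mol too high.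

Next, follow the atoms that move. At the outset Rh3-C6 is 2.50 Å, at the top 2.20 Å, at the finish 2.02 Å. For Rh3-C6 at the saddle the forecast stood at 2.17 Å, 0.03 Å too short. C6-H6 moves from 1.09 Å at the outset to 1.27 Å at the top. On C6-H6 at the saddle the forecaster gave 1.34 Å, which is 0.07 Å too long. H6-O5 goes from 1.40 Å at the top to 0.98 Å at the finish, and Rh3-O4 moves from 2.02 Å through 2.06 Å at the top to 2.14 Å. The shuttle takes shape as H6 passes between its two partners: the angle C6-H6-O5 is 164° at the top. On the metal, the angle O4-Rh3-C6 measures 101° at the top. The new ring holds Rh3, N1, the two joining carbons and C6, and in it the angle N1-Rh3-C6 is 78° at the top and 79° at the finish.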